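The forecaster could see the drawing and the list of bonds that change, and it knew the level of theory and the medium; any computed energy, length or charge stayed out of its sight. The reaction on that drawing is `NC[CH:1]([NH2:5])[CH2:9]N.[NH:7]=[CH2:2]>>[H]/[N:5]=[CH:1]/CN.N[CH2:9][CH2:2][NH2:7]`. Partner A is `NC[CH:1]([NH2:5])[CH2:9]N`, which bears C1, N5, H5 and C9, and partner B is `[CH2:2]=[NH:7]`, which bears C2 and N7. Reading the labels as a chemist reads a scheme, C1 is the middle carbon of the three-carbon chain of partner A and holds N5. C9 is one end of that chain and carries its own amino group, and H5 is a hydrogen on N5. Partner B is a small imine with a double bond between C2 and N7. Going by the drawing, C9-C1 breaks and C9-C2 forms, while H5-N5 breaks and N7-H5 forms. C1-N5 rises to a double bond, and C2-N7 drops to a single bond.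

The forecaster reasoned that a carbon-carbon bond and a nitrogen-hydrogen bond are traded for the same types on the product side. The carbon-nitrogen double bond lost from one molecule would reappear in the other, and the forecaster thought the amino groups would give little push either way. The forecaster concluded that the step should be close to balanced, and it expected a transition state midway between reactant and product. For the barrier, the forecaster argued that a carbon-carbon sigma bond must be broken. It reasoned that C9 should be a poor bridging atom compared with hydrogen, and it expected a shift of carbon to cost more than a shift of hydrogen. It expected these costs to set the height of the barrier. The forecaster thought the hydrogen transfer between the two nitrogens should be easy. It pictured C9-C1 as stretched at the transition state, and it pictured H5 as roughly shared between N5 and N7.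

Now to the calculation, beginning with the frontier orbitals of the two separate partners. The calculation has the HOMO of partner A at -6.1 eV at B3LYP-D3(BJ)/def2-SVP and the LUMO of partner A at 1.2 eV at B3LYP-D3(BJ)/def2-SVP. Beside them stand the HOMO of partner B at -7.3 eV at B3LYP-D3(BJ)/def2-SVP and the LUMO of partner B at -0.4 eV at B3LYP-D3(BJ)/def2-SVP. The gap from the HOMO of partner B to the LUMO of partner A at B3LYP-D3(BJ)/def2-SVP, 8.5 eV, is larger than the gap from the HOMO of partner A to the LUMO of partner B at B3LYP-D3(BJ)/def2-SVP, 5.7 eV.

For the energies, unless something else is named, an energy here is an electronic energy at ωB97M-V/def2-TZVP on geometries from B3LYP-D3(BJ)/def2-SVP in the gas phase, and a barrier is counted from the separated molecules. Over the whole step, the two sides differ by a reaction energy of -3.1 kcal/mol in electronic energy between the separate, relaxed molecules of the two sides at ωB97M-V/def2-TZVP//B3LYP-D3(BJ)/def2-SVP in the gas phase. The climb itself comes to a barrier of 71.9 kcal/mol in electronic energy above the separated molecules at ωB97M-V/def2-TZVP//B3LYP-D3(BJ)/def2-SVP in the gas phase. The blind forecast of 45.0 kcal/mol for the barrier in electronic energy above the separated molecules at ωB97M-V/def2-TZVP//B3LYP-D3(BJ)/def2-SVP in the gas phase came out 26.9 kcal/mol too low.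

The reacting atoms C1, C9, C2, N7, H5 and N5 form a ring of six atoms at the transition state. Take the bond that has to break: the path starts with C9-C1 at 1.54 Å at the reactant end of the path and reaches C9-C1 at 2.51 Å at the transition state. The forecast of 2.05 Å for C9-C1 came out 0.46 Å too short. For the contact with C2, the optimised structure has C9-C2 at 2.25 Å, and the path ends with C9-C2 at 1.53 Å at the product end of the path. On the hydrogen's old side, the path starts with H5-N5 at 1.02 Å at the reactant end of the path and reaches H5-N5 at 1.11 Å at the transition state. On its new side, the path ends with N7-H5 at 1.03 Å at the product end of the path, and the structure at the top has N7-H5 at 1.53 Å at the transition state. The forecast of 1.30 Å for N7-H5 came out 0.23 Å too short.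

Lengths are one yardstick, and electrons are another. Here by bond order is meant the Wiberg bond order in the IAO basis, by charge the IAO charge, at B3LYP-D3(BJ)/def2-SVP. The bond order of C9-C1 at the transition state, 0.26, is smaller than that of H5-N5, 0.65, and the bond order of C9-C2 at the transition state, 0.40, is larger than that of N7-H5, 0.25. The two carbon-nitrogen bonds show a C1-N5 bond order of 1.53 at the transition state and a C2-N7 bond order of 1.57. Between the partners, partner A has given up 0.18 e of charge at the transition state, and partner B has taken up 0.18 e of charge at the transition state. Atom by atom, C9 carries a charge of -0.14 e on C9 at the reactant end of the path and then a charge of -0.34 e on C9 at the transition state. N5 goes with a charge of -0.56 e on N5 at the reactant end of the path and then a charge of -0.39 e on N5 at the transition state, and N7 has a charge of -0.39 e on N7 at the reactant end of the path and then a charge of -0.52 e on N7 at the transition state.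

That leaves the shape of the path and the place of the transition state on it. The path runs in one stage. Along the path C9-C2 lags behind C9-C1, and along the path H5-N5 and N7-H5 change together. Counted bond by bond, C9-C1 has made 73% of its change in bond order at the transition state, and C9-C2 has made 41% of its change in bond order. On the hydrogen, H5-N5 has made 31% of its change in bond order, and N7-H5 has made 28% of its change in bond order. On average the four forming and breaking bonds stand at 43% of their change in bond order. The blind forecast that the transition state would be central holds: this is a central transition state.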